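`C[C:1](=O)[C:5](C)(N)[CH:2](C)C`

The bonds to be made and broken, C1-H2, C2-H2 and C5-C1, are read off the labelled reaction `C[C:1](=O)[C:5](C)(N)[CH:2](C)C>>C[C:5](N)=[C:2](C)C.C[CH:1]=O`. The class of this step gathers steps that start from one molecule, drawn from two public data sets and recomputed at one level, in each of which, as here, a carbon-hydrogen bond forms, a carbon-carbon bond breaks, a carbon-hydrogen bond breaks and a carbon-carbon single bond becomes a double bond. The sorting looks at the changing bonds and at which of them share an atom, at nothing beyond in the molecule; the members hold up to 10 non-hydrogen atoms.

The reactant is an open-chain ketone with an amino group on the carbon next to the carbonyl carbon. The carbonyl carbon C1 bears the oxygen, a methyl group and C5, and it carries no hydrogen. C5 has four non-hydrogen neighbours: C1, C2, a methyl group and the amino group. C2 bears two methyl groups and one hydrogen, H2. C1 and C2 are each joined to C5 and are not bonded to each other, which places H2 on one neighbour of C5 and the carbonyl carbon on the other. In the step, C2-H2 breaks and C1-H2 forms, which delivers H2 to the carbonyl carbon. C5-C1 breaks, and C5-C2 rises to a double bond. At the saddle point, C1, C5, C2 and H2 make up a ring of four reacting atoms. The one reactant gives two molecules. One is an enamine whose new double bond joins C5, now bearing the methyl and amino groups, to C2, now bearing the two methyl groups. The other is acetaldehyde, in which C1 now bears the former H2.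

In this class one molecule passes through the saddle point; its barriers here are measured from the minimum at the reactant end of the path, at B3LYP-D3(BJ)/def2-SVP, gas phase, on that level's own geometries and harmonic frequencies. At absolute zero the vibrations still hold energy, the zero-point energy; its change up to the saddle point corrects the electronic barrier. For this step the calculation gives 67.2 kcal/mol in electronic energy and 64.4 kcal/mol with zero-point energy: its correction is -2.8 kcal/mol. 270 steps of the class are counted: their median correction is -3.7 kcal/mol, and four of five run from -5.7 kcal/mol to -2.9 kcal/mol; this step's correction lies over that range. An estimate for a further step of the class: its electronic barrier with 3.7 kcal/mol taken off, give or take 2.0 kcal/mol; at least four counted steps in five bear that out. On this step the rule predicts 63.5 kcal/mol, the calculation finds 64.4 kcal/mol, 0.9 kcal/mol away, inside the margin; the margin is the greater distance from the median to an end of the range, so a step past the end nearer the median may still fall inside it.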